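The bonds to make and break sit in `C[C:1]1=[CH:6][CH:4]=[C:13](c2ccoc2)[CH2:12][CH2:5]1.[CH:11]#[CH:9]>>C[c:1]1[cH:6][cH:4][c:13](-c2ccoc2)[cH:12][cH:5]1.[CH2:11]=[CH2:9]`: H12-C11 and H5-C9 form, H12-C12 and C5-H5 break. As drawn, from left to right, this step is a transfer of two hydrogens from a cyclohexadiene to an alkyne, drawn as one step. The hydrogen source is `C[C:1]1=[CH:6][CH:4]=[C:13](c2ccoc2)[CH2:12][CH2:5]1`, a six-membered carbon ring with C1-C6 and C4-C13 drawn double and the single bond C6-C4 between them. The remaining two ring atoms, C12 and C5, are neighbouring methylene carbons: C12 is bonded to C13 and to C5, and C5 is bonded to C1. H12 is one of the two hydrogens on C12, and H5 is one of the two on C5. A methyl group stands on C1. C13 carries a furan ring, attached through a ring carbon that has no bond to the oxygen. The partner `[CH:11]#[CH:9]` is ethyne, with C11 and C9 joined by a triple bond and one hydrogen on each. New on the product side is the benzene ring of `C[c:1]1[cH:6][cH:4][c:13](-c2ccoc2)[cH:12][cH:5]1`, where C12 and C5 each bear one hydrogen, and ethylene, `[CH2:11]=[CH2:9]`, where C11-C9 is a double bond and C11 and C9 each bear two hydrogens. Gas phase, electronic energies, barriers from the separated molecules; the geometries come from B3LYP-D3(BJ)/def2-SVP. Between B3LYP-D3(BJ)/def2-SVP and ωB97M-V/def2-TZVP this step's barrier moves by +10.5 kcal/mol: from 22.5 kcal/mol to 33.0 kcal/mol. The median move among 46 steps of its class computed alike is +11.0 kcal/mol; eight of ten moves range from +10.8 kcal/mol to +11.4 kcal/mol: this step lies under the lower end of that span. For a next step of this class computed alike, add the class's median to its barrier at B3LYP-D3(BJ)/def2-SVP and allow 0.4 kcal/mol either way for the barrier at ωB97M-V/def2-TZVP: in eight of ten cases or more a counted step stayed within the allowance. With no median added, this step's two barriers, 22.5 kcal/mol and 33.0 kcal/mol, are 10.5 kcal/mol apart; counting the median in, the sum is 33.5 kcal/mol, the distance 0.5 kcal/mol: outside the allowance. This step is not among the 46 steps counted.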